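What can be read off the drawing before any energy is asked for? The reactant `C1C[C@H:2]([O:7][CH:6]=[CH2:3])[CH:9]=[CH:8]C1` is a cyclohexene whose allylic carbon C2 carries an ether oxygen, O7. That oxygen bears a vinyl group made of C6 and the methylene end C3. C2 is a ring carbon joined to the alkene carbon C9, and C9 is doubly bonded to C8. The six atoms O7, C6, C3, C8, C9 and C2 can therefore close into a ring. In the product `C1C[CH:2]=[CH:9][C@H:8]([CH2:3][CH:6]=[O:7])C1` the O7-C2 bond breaks and a new bond C3-C8 forms. C6-O7 rises to a double bond, an aldehyde, while C3-C6 drops to a single bond. Inside the carbocycle C2-C9 rises to a double bond and C9-C8 drops to a single bond. The transition state treated here has its six reacting atoms in a boat.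

What would one guess from this alone? The forecaster reasoned that trading a carbon-carbon double bond and a carbon-oxygen single bond for a carbonyl and a carbon-carbon single bond should release energy. It thought that the carbocycle would add no net change of note, since the ring alkene was expected to stay disubstituted. For the barrier the forecaster assumed a chair value as its base. It reasoned that the secondary carbon C2 should ease the cleavage. It expected the boat to cost an extra penalty on top.

What has to be fixed before a number means anything? The convention: unless something else is named, an energy here is an electronic energy at ωB97M-V/def2-TZVP on geometries from B3LYP-D3(BJ)/def2-SVP in the gas phase, and a barrier is counted from the reactant at its lowest located minimum. How high is the saddle point then? The calculation gives a 38.3 kcal/mol barrier in electronic energy above the reactant at its lowest located minimum at ωB97M-V/def2-TZVP//B3LYP-D3(BJ)/def2-SVP in the gas phase. On the barrier, the blind forecast of 32.0 kcal/mol for the barrier in electronic energy above the reactant at its lowest located minimum at ωB97M-V/def2-TZVP//B3LYP-D3(BJ)/def2-SVP in the gas phase came out 6.3 kcal/mol too low. And the energy of the step as a whole? The calculation gives a reaction energy of -15.2 kcal/mol in electronic energy between the separate, relaxed molecules of the two sides at ωB97M-V/def2-TZVP//B3LYP-D3(BJ)/def2-SVP in the gas phase. On that quantity, the blind forecast of -19.0 kcal/mol for the reaction energy in electronic energy between the separate, relaxed molecules of the two sides at ωB97M-V/def2-TZVP//B3LYP-D3(BJ)/def2-SVP in the gas phase came out 3.8 kcal/mol too low.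

Does the starting point of the count matter? The calculation also gives a 32.7 kcal/mol barrier in electronic energy above the minimum at the reactant end of the path at ωB97M-V/def2-TZVP//B3LYP-D3(BJ)/def2-SVP in the gas phase.

What do other levels make of the same saddle point? According to the calculation, on this one geometry the barrier in electronic energy above the reactant at its lowest located minimum in the gas phase comes to 30.8 kcal/mol at B3LYP-D3(BJ)/def2-SVP, 40.8 kcal/mol at M06-2X/def2-SVP, 34.1 kcal/mol at PBE0-D3(BJ)/def2-TZVP, 38.7 kcal/mol at ωB97X-D/def2-SVP and 38.3 kcal/mol at ωB97M-V/def2-TZVP. Against the geometry's own level, going from B3LYP-D3(BJ)/def2-SVP to PBE0-D3(BJ)/def2-TZVP//B3LYP-D3(BJ)/def2-SVP, in electronic energy in the gas phase, raises the barrier by 3.4 kcal/mol. Next, going from B3LYP-D3(BJ)/def2-SVP to ωB97X-D/def2-SVP//B3LYP-D3(BJ)/def2-SVP, in electronic energy in the gas phase, raises the barrier by 7.9 kcal/mol. Finally, going from B3LYP-D3(BJ)/def2-SVP to M06-2X/def2-SVP//B3LYP-D3(BJ)/def2-SVP, in electronic energy in the gas phase, raises the barrier by 10.0 kcal/mol.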